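How high is the barrier when this ring leaves its chair? Turn to the drawing: `c1c(ccc(c1)N/C(=N/[H])[NH:7][C:4]1([C:2](N2CCN(C(C)=O)CC2)=O)[CH2:3][CH2:8][CH2:6][CH2:1][CH2:5]1)OC`. Both energies and geometries were computed with OrbMol v2, a neural network potential. You can trace the moving ring yourself: the carbons C4-C3-C8-C6-C1-C5 close a six-membered ring, and only C4 carries groups other than hydrogen. On C4 you find N7, part of a guanidine with a methoxyphenyl arm, and C2, the carbonyl carbon of an amide built on an acetylated piperazine ring. What moves? The step is a cyclohexane ring passing out of its chair. N7 on C4 is axial and C2 on C4 is equatorial in the starting chair. The path starts from this chair, which need not be the lower one.

The forecaster, shown only the drawing and the motion, took the chair-to-twist cost of parent cyclohexane as the baseline, since the ring was unfused, all carbon, and had one fully substituted centre. Leaving the chair forced eclipsing along several ring bonds, worst around the crest, and that torsional penalty was thought to dominate the barrier, with the twist form keeping a good part of it. Twisting was expected to ease the contacts of N7 with the hydrogens on C8 and C1, which would bring the end down a little. The two large groups on C4 had to pass through eclipsed arrangements with C3 and C5, but the forecaster reasoned that the ring could put its flattest segment along C8-C6-C1 and keep that penalty small. A hydrogen bond from the guanidine to the amide oxygen seemed likely to survive, as the angle between N7 and C2 hardly changed, and the piperazine and aryl arms were taken as spectators. The forecaster settled on a barrier near the parent value and a twist form a little below the parent value.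

What did the calculation find? A chair stands at the start and a boat-like form at the end. The measure is gas-phase electronic energy, from the first minimum. The path climbs to a saddle point 10.1 kcal/mol above the start. The path was followed from one initial conformer. For the barrier the forecast was 10.3 kcal/mol, 0.2 kcal/mol too high. Where does the path end? The second minimum sits 5.3 kcal/mol above the first. The guess for the end minus the start, 5.0 kcal/mol, was 0.3 kcal/mol too low. The profile also holds a return barrier of 4.8 kcal/mol. The potential mimics ωB97M-V with def2-TZVPD. How far does the ring deform? The ring's puckering amplitude moves from 0.57 Å through 0.60 Å at the top to 0.78 Å. This is the first leg of a ring inversion; the way on to the other chair was not computed.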